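Look first at the bicycle `CC(C)C[C@H]1C[C@@:1]2(C)[N:7]=[CH:4][C@@H:2]1[N:9]=[N:6]2` and at what sits on its two bridgehead carbons. C1 carries a methyl group and is bonded to N6 and N7. C2 carries a hydrogen and is bonded to N9 and C4. Its third neighbour is the ring carbon that bears the isobutyl group. Between the bridgeheads you can see three bridges: a double bond joins N9 and N6, another joins N7 and C4, and the third bridge is made of that isobutyl-bearing carbon and a methylene.

Now write the whole change down: `CC(C)C[C@H]1C[C@@:1]2(C)[N:7]=[CH:4][C@@H:2]1[N:9]=[N:6]2>>CC(C)C[C@H]1C[C:1](C)=[N:7][CH:4]=[CH:2]1.[N:9]#[N:6]`. The step drawn here, read from left to right, is a retro-Diels-Alder loss of dinitrogen from the bicyclic adduct of an azine and an alkene. Which bonds go? C1-N6 breaks and N9-C2 breaks, and N6 and N9 leave as dinitrogen. In the ring that stays, C1-N7 rises to a double bond, C2-C4 rises to a double bond and C4-N7 drops to a single bond.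

What would you forecast from the drawing alone? The forecaster reasoned that quaternary C1 would ease the loss of C1-N6 as it became trigonal. It argued that the methyl group should stabilise the new double bond at C1. It also reasoned that the imine beside C2 would weaken N9-C2 through the developing conjugation. The forecaster concluded that these effects should ease the climb. For the overall energy, the forecaster reasoned that trading two carbon-nitrogen single bonds, a carbon-nitrogen double bond and a nitrogen-nitrogen double bond for a triple bond and two new double bonds would make the step strongly downhill.

Before any energy, you need the convention: barriers are counted from the reactant at its lowest located minimum; unless something else is named they are given in electronic energy, in the gas phase, at ωB97M-V/def2-TZVP//B3LYP-D3(BJ)/def2-SVP. So how high is the climb? The calculation arrives at a barrier in electronic energy above the reactant at its lowest located minimum at ωB97M-V/def2-TZVP//B3LYP-D3(BJ)/def2-SVP in the gas phase that comes to 10.8 kcal/mol. The blind forecast of 27.0 kcal/mol for the barrier in electronic energy above the reactant at its lowest located minimum at ωB97M-V/def2-TZVP//B3LYP-D3(BJ)/def2-SVP in the gas phase came out 16.2 kcal/mol too high.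

Where does the count start? Begin at the path's own end and you get a barrier in electronic energy above the minimum at the reactant end of the path at ωB97M-V/def2-TZVP//B3LYP-D3(BJ)/def2-SVP in the gas phase that comes to 10.8 kcal/mol.

What about the method? Keep the geometries and change only the energy evaluation: with the saddle point and the minima on both sides kept as optimised at B3LYP-D3(BJ)/def2-SVP, the barrier in electronic energy above the reactant at its lowest located minimum in the gas phase comes to 7.3 kcal/mol at B3LYP-D3(BJ)/def2-SVP, 6.7 kcal/mol at B3LYP/6-31G(d), 7.1 kcal/mol at B3LYP-D3(BJ)/6-31G(d), 11.2 kcal/mol at ωB97X-D/6-311+G(d,p) and 10.8 kcal/mol at ωB97M-V/def2-TZVP. Now take the shifts one at a time. Going from B3LYP-D3(BJ)/def2-SVP to B3LYP/6-31G(d)//B3LYP-D3(BJ)/def2-SVP, in electronic energy in the gas phase, moves the barrier, counted from the reactant at its lowest located minimum, by 0.6 kcal/mol, which counts as about the same. Then, going from B3LYP-D3(BJ)/def2-SVP to B3LYP-D3(BJ)/6-31G(d)//B3LYP-D3(BJ)/def2-SVP, in electronic energy in the gas phase, moves the barrier, counted from the reactant at its lowest located minimum, by 0.2 kcal/mol, which counts as about the same. Finally, going from B3LYP-D3(BJ)/def2-SVP to ωB97X-D/6-311+G(d,p)//B3LYP-D3(BJ)/def2-SVP, in electronic energy in the gas phase, raises the barrier, counted from the reactant at its lowest located minimum, by 3.9 kcal/mol.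

Where does the step lead? The path ends with a -36.0 kcal/mol reaction energy in electronic energy between the minima at the two ends of the path at ωB97M-V/def2-TZVP//B3LYP-D3(BJ)/def2-SVP in the gas phase. The same path shows a -34.1 kcal/mol reaction energy in electronic energy between the minima at the two ends of the path at B3LYP-D3(BJ)/def2-SVP in the gas phase. The step also has a -34.3 kcal/mol reaction energy in electronic energy between the separate, relaxed molecules of the two sides at ωB97M-V/def2-TZVP//B3LYP-D3(BJ)/def2-SVP in the gas phase. The blind forecast of -42.0 kcal/mol for the reaction energy in electronic energy between the separate, relaxed molecules of the two sides at ωB97M-V/def2-TZVP//B3LYP-D3(BJ)/def2-SVP in the gas phase came out 7.7 kcal/mol too low.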